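Before anything happens, look at what sits on the reacting atoms in `[CH:2]#[N+:9][CH2-:7].CC(C)(C)[C:5]#[C:8]C>>CC(C)(C)[C:5]1=[C:8](C)[CH2:7][N:9]=[CH:2]1`. In the nitrile ylide, C2 carries one hydrogen and is triply bonded to N9, which bears the formal positive charge. N9 also holds C7, a methylene end with the formal negative charge. What about the alkyne? C5 bears a tert-butyl group, and C8 bears a methyl group. As drawn, from left to right, this step is a 1,3-dipolar cycloaddition of a nitrile ylide to an alkyne.

Which atoms join, then? You can read two new bonds off the labels. C2-C5 forms between the hydrogen-bearing end of the ylide and the alkyne carbon with the tert-butyl group. C7-C8 forms between the methylene end and the alkyne carbon with the methyl group. And the alkyne itself? C5-C8 drops to a double bond. What is new in the product? You now have a five-membered ring made of C2, C5, C8, C7 and N9, with a carbon-nitrogen double bond at C2, and the formal charges of the ylide are gone.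

Electronic energies in the gas phase, barriers from the complex of the two partners; both levels on geometries from B3LYP-D3(BJ)/def2-SVP. At B3LYP-D3(BJ)/def2-SVP this step's barrier is 14.3 kcal/mol, at B3LYP-D3(BJ)/def2-TZVP 14.8 kcal/mol: a move by +0.5 kcal/mol. Its class, 42 steps computed alike, has a median of +0.4 kcal/mol for that change, with eight of ten from -0.2 kcal/mol to +0.6 kcal/mol: this step lies inside that span. A small median move, +0.4 kcal/mol: the allowance is what to mind; the barrier at B3LYP-D3(BJ)/def2-TZVP of a next step computed alike is estimated by its barrier at B3LYP-D3(BJ)/def2-SVP with the class's median added, give or take 0.6 kcal/mol: the sum lay that near in eight of ten or more of the steps counted. With nothing added this step's barriers at B3LYP-D3(BJ)/def2-SVP and at B3LYP-D3(BJ)/def2-TZVP lie 0.5 kcal/mol apart; with the median added the sum reads 14.7 kcal/mol and misses by 0.1 kcal/mol: within the allowance. This step is itself among the 42 steps counted.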